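Start with what the drawing of `C[C@]1(S(C)(=O)=O)C[C@H:7]2[CH:3]=[N:4][C@@H:2]1[N:5]=[N:1]2` states and with nothing more. C2 carries a hydrogen, the ring nitrogen N4 and the bridge nitrogen N5. Its fourth neighbour is a quaternary carbon that bears a methyl group and a methylsulfonyl group. C7 carries a hydrogen, the bridge nitrogen N1 and C3, and its fourth neighbour is a methylene carbon. That methylene carbon is joined to the quaternary carbon. The drawn ring that holds all of these atoms is six-membered. Across it, from C2 to C7, stands a bridge of two nitrogens, N5 and N1, joined by a double bond. C3 carries a hydrogen and a double bond to N4. The methyl and methylsulfonyl groups sit on a carbon that changes none of its bonds, and that carbon is a neighbour of C2. The two bridgehead carbons are thus unlike: C2 has a ring nitrogen beside it, and C7 has C3.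

The step drawn here, read from left to right, is a retro-Diels-Alder loss of dinitrogen from the bicyclic adduct of an azine and an alkene.

What must change? C7-N1 breaks and N5-C2 breaks, and the two bridge nitrogens leave as `[N:1]#[N:5]`, a molecule in which N1-N5 is a triple bond. The ring that remains is `C[C@@]1(S(C)(=O)=O)[CH:2]=[N:4][CH:3]=[CH:7]C1`. In it C7-C3 rises to a double bond, C2-N4 rises to a double bond and N4-C3 drops to a single bond. A drawing fixes the two ends of the step and leaves the way between them open.

What could be said from these structures alone? The forecaster reasoned that the lone pair on N4 could donate into the antibonding orbital of N5-C2 and weaken it. The forecaster argued that C2 would gain imine character directly as that bond broke. To the forecaster, C7 would get less such help from a methylene and C3. So N5-C2 was expected to lengthen first, with C7-N1 following in the same event. The forecaster pictured that event as concerted and running in one stage. The forecaster judged that the transition state would be central. The forecaster also judged that the barrier should be high enough to leave the adduct a minimum and yet stay below that of a saturated bicycle.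

A sceptic wants four things from the calculation: where the top of the climb lies, how the two breaking bonds are timed, what form the path has, and how high the climb is. Three of these need the path itself, and one needs a single energy difference. Unless something else is named, an energy here is an electronic energy at B3LYP-D3(BJ)/def2-SVP in the gas phase, and a barrier is counted from the minimum at the reactant end of the path. The bond orders are of Wiberg's kind, in the IAO basis and the charges are IAO charges.

Where, then, does the top lie? The transition state comes at 25% of the stretch of the path in which the bonds change. What do the two bonds to the bridge look like at that place? 25% into the stretch of the path in which the bonds change, the electronic energy at B3LYP-D3(BJ)/def2-SVP in the gas phase stands at 6.0 kcal/mol above the minimum at the reactant end of the path; C7-N1 is 1.83 Å long (bond order 0.58), N5-C2 is 1.79 Å long (0.60).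

A position on the path means little until it is judged by the bond changes themselves. The blind forecast that the transition state would be central does not hold: judged by how far the bond changes have come, the transition state is early.

How do the two breaking bonds stand against each other at the top? C7-N1 and N5-C2 are about equally far along at the transition state. One place on the path could mislead, so the sceptic asks for a second measure, the point at which each bond has gone through the middle of its change. C7-N1 reaches half of its change at 33% of the stretch of the path in which the bonds change, and N5-C2 reaches half of its change at 35% of that stretch.

The sequence of the two bonds comes next. The blind forecast that N5-C2 would change before C7-N1 along the path does not hold: along the path C7-N1 and N5-C2 change together.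

And the form of the path as a whole? The forecast that the path would run in one stage holds: along the path the bonds change in one stage.

That leaves the height of the climb, which a drawing cannot supply. The calculation returns a barrier in electronic energy above the minimum at the reactant end of the path at B3LYP-D3(BJ)/def2-SVP in the gas phase that comes to 6.0 kcal/mol. Beside it stands a barrier in electronic energy above the minimum at the reactant end of the path at ωB97M-V/def2-TZVP//B3LYP-D3(BJ)/def2-SVP in the gas phase that comes to 9.3 kcal/mol.

The blind forecast of 25.0 kcal/mol for the barrier in electronic energy above the minimum at the reactant end of the path at B3LYP-D3(BJ)/def2-SVP in the gas phase was 19.0 kcal/mol too high.

One question remains on the other side of the saddle. How much of the two bonds to the bridge is left on the way down? 75% into the stretch of the path in which the bonds change, the electronic energy at B3LYP-D3(BJ)/def2-SVP in the gas phase stands at 15.5 kcal/mol below the minimum at the reactant end of the path; C7-N1 is 2.34 Å long (bond order 0.10), N5-C2 is 2.26 Å long (0.11). The point at 75% of that stretch is not the path's end: its energy stands 20.8 kcal/mol above the minimum at the product end of the path. The step carries a -36.3 kcal/mol reaction energy in electronic energy between the minima at the two ends of the path at B3LYP-D3(BJ)/def2-SVP in the gas phase.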